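Note to self: start at the reactant end of the path, where no bond has begun to change. The reaction as drawn: `CC(C)/[CH:3]=[S+:8]/[O-:2].C/[CH:5]=[CH:9]/OC(F)(F)F>>CC(C)[C@@H:3]1[S:8][O:2][C@@H:5](C)[C@@H:9]1OC(F)(F)F`. As drawn, from left to right, this step is a 1,3-dipolar cycloaddition of a sulfine (a thiocarbonyl oxide) to an alkene.

Take the left-hand molecule, the sulfine. Its reacting unit is a chain of three atoms, C3, S8 and O2: C3 is double-bonded to S8, and S8 is single-bonded to O2. S8 carries the formal plus charge and O2 the formal minus charge. C3 holds one hydrogen and an isopropyl group, so the branching carbon of that group stands directly next to a reacting atom. S8 and O2 carry no other groups. Across the C3-S8 double bond, the isopropyl group and O2 are drawn on opposite sides.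

Now the right-hand molecule, the alkene. Its double bond joins C5 and C9, and each of these carbons holds one hydrogen. C5 bears a methyl group. C9 bears an oxygen, and that oxygen carries a trifluoromethyl group, which makes the whole substituent a trifluoromethoxy group. The methyl and trifluoromethoxy groups are drawn trans across the double bond.

Next, the pairing, as the labels give it. C3-C9 forms, joining the carbon with the isopropyl group to the carbon with the trifluoromethoxy group. O2-C5 forms, joining the terminal oxygen to the carbon with the methyl group. Those are the two new bonds, and no bond breaks as drawn. C3-S8 drops to a single bond, and C9-C5 drops to a single bond. S8-O2 is drawn single on both sides of the arrow, and the formal charges on S8 and O2 are absent from the product.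

The product ring has five atoms, in the order C3, S8, O2, C5, C9, and C9 closes back onto C3. C3 keeps the isopropyl group, C5 the methyl group and C9 the trifluoromethoxy group. Each of these three carbons is a stereocentre with one hydrogen, its configuration specified in the drawing. S8 has only its two ring neighbours. At the saddle point the reacting atoms form a ring of five atoms, and the shape there is exo. Endo and exo go by the alkene's methyl group here, and not by its ether group.

A bond's progress is the share made of its change in Wiberg bond order from end to end of the path; the energies, electronic, in the gas phase, at B3LYP-D3(BJ)/def2-SVP, count from the complex of the two partners. 16.7 kcal/mol is the barrier, -37.3 kcal/mol the reaction energy. The saddle point in numbers: C3-C9 2.17 Å (bond order 0.40) and O2-C5 2.15 Å (bond order 0.32). On the mean the two forming bonds have come 37% of their way at the saddle point; the 299 steps of its class computed alike show a median of 37%, eight of ten between 33% and 39%: this step lies inside that span. Cut in two at their median reaction energy, -30.6 kcal/mol, these steps part so: the more downhill half has its saddle points at a median of 36%, the other half at 38%: in this class the bonds have come less far at the saddle points of the more downhill steps; this step is of the more downhill half. Its class beside two others computed alike, in the order of their median reaction energies; each gives that median and the median of how far the bonds have come at the saddle points: 78 steps of the kind a Diels-Alder reaction with an alkyne as the dienophile: -54.9 kcal/mol, 29%; this step's own class, 299 steps: -30.6 kcal/mol, 37%; 73 steps of the kind a 1,5-shift of an acyl group between the two oxygens of an enol ester of a 1,3-dicarbonyl compound: +0.3 kcal/mol, 50%. Within 4 points of the median of this step's class: there lie eight of ten or more of its steps, and so much a next step of the class has to allow for; less far the more downhill that next step is. The def2-SVP basis is too small for the bonds of oxidised sulfur. On the same geometries the more reliable ωB97M-V/def2-TZVP gives this step a barrier of 24.4 kcal/mol and a reaction energy of -32.0 kcal/mol. At ωB97M-V/def2-TZVP the median reaction energy for this step's class would be about -27 kcal/mol in place of -30.6 kcal/mol.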